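Take nothing here on trust. Two bonds have to be made in `Cc1ccc([N:9]=[N+:3]=[N-:1])cc1.CC(=O)[C:8]#[CH:7]>>CC(=O)[c:8]1[n:9](-c2ccc(C)cc2)[n:3][n:1][cH:7]1`: N9-C8 and N1-C7. The drawing calls for no bond to break outright.

As drawn, from left to right, this step is a 1,3-dipolar cycloaddition of an azide to an alkyne.

Start with what the drawing itself allows. In `Cc1ccc([N:9]=[N+:3]=[N-:1])cc1` the chain of three nitrogens runs N9, N3, N1: N9 carries the methylphenyl ring, N3 the formal positive charge, N1 the formal negative charge. In `CC(=O)[C:8]#[CH:7]` C8 and C7 are joined by a triple bond; C8 carries the acetyl group and C7 carries a hydrogen. Which ends meet is fixed by the labels: N9 goes to C8 and N1 goes to C7. The product `CC(=O)[c:8]1[cH:7][n:1][n:3][n:9]1-c1ccc(C)cc1` holds a five-membered ring of three nitrogens and two carbons. Check that on the drawing: N9, N3, N1, C7 and C8 make up the ring, with N1 bound to C7 and C8 bound to N9. The methylphenyl ring and the acetyl group stand on neighbouring atoms of that ring. The hydrogen on C7 stays on C7. The drawing shows N3-N1 as a double bond in the azide chain and C8-C7 as a triple bond, and in the ring each of these pairs stays bonded.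

A drawing gives neither heights nor distances, and those are what must be checked. Before any number is trusted, its terms must be fixed: unless something else is named, barriers are counted from the complex of the two partners and given in electronic energy, in the gas phase, at B3LYP-D3(BJ)/def2-SVP. For the bonds, by bond order is meant the Wiberg bond order in the IAO basis, by charge the IAO charge. Along the path the bonds change in one stage.

Where does the transition state lie? The transition state lies at 30% of the stretch of the path in which the bonds change. And what stands between N9 and C8, and between N1 and C7, at that spot? Once 30% of the stretch of the path in which the bonds change lies behind, the electronic energy at B3LYP-D3(BJ)/def2-SVP in the gas phase has come to 17.8 kcal/mol above the complex of the two partners; N9-C8 measures 2.26 Å (bond order 0.23), N1-C7 measures 2.05 Å (0.37).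

How high is the barrier? The calculation gives a 17.8 kcal/mol barrier above the complex of the two partners, in electronic energy at B3LYP-D3(BJ)/def2-SVP in the gas phase. Beside it stands a 22.5 kcal/mol barrier above the complex of the two partners, in electronic energy at ωB97M-V/def2-TZVP//B3LYP-D3(BJ)/def2-SVP in the gas phase.

How far have the bond changes come at that transition state? Judged by how far the bond changes have come at the transition state, 23% on average (under 40% early, over 60% late), the transition state is early; the per cent of the stretch says where it lies on the way, which is another measure.

What do N9-C8 and N1-C7 measure towards the close of that stretch? Once 98% of the stretch of the path in which the bonds change lies behind, the electronic energy at B3LYP-D3(BJ)/def2-SVP in the gas phase has come to 48.5 kcal/mol below the complex of the two partners; N9-C8 measures 1.46 Å (bond order 1.15), N1-C7 measures 1.38 Å (1.29). Careful: the point at 98% of that stretch is not the path's end: its energy stands 15.8 kcal/mol above the minimum at the product end of the path. For the whole step the calculation finds a reaction energy of -64.3 kcal/mol between the minima at the two ends of the path, in electronic energy at B3LYP-D3(BJ)/def2-SVP in the gas phase.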